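In `[CH2:7]=[N+:2]=[N-:3].C/[CH:8]=[CH:4]/C1CCCC1>>C[C@@H:8]1[N:3]=[N:2][CH2:7][C@H:4]1C1CCCC1`, the bonds to be made are C7-C4 and N3-C8. C7-N2 drops to a single bond, and C4-C8 drops to a single bond. Nothing is drawn as breaking outright, and the new ring, as drawn, holds five atoms: C4, C8, N3, N2 and C7. As drawn, from left to right, this step is a 1,3-dipolar cycloaddition of a diazo compound to an alkene.

What has to be known before any number is trusted? To begin with, where the structures come from. The saddle point and the minima on both sides were optimised at B3LYP-D3(BJ)/def2-SVP, and at that saddle point the reacting atoms form a ring of five atoms. Every other level is a single point on those geometries. So two questions stand open: how high is the barrier, and how far does its value depend on the level that reports it?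

The setting, unless another is named: electronic energy, B3LYP-D3(BJ)/def2-SVP, the gas phase, with a barrier measured from the separated molecules. The geometry's own level gives a barrier of 15.0 kcal/mol above the separated molecules, in electronic energy at B3LYP-D3(BJ)/def2-SVP in the gas phase. For the two sides of the step, the calculation has a reaction energy that comes to -33.9 kcal/mol between the separate, relaxed molecules of the two sides, in electronic energy at B3LYP-D3(BJ)/def2-SVP in the gas phase.

One number from one level proves nothing yet. What becomes of it when only the basis set is exchanged? Take B3LYP-D3(BJ)/6-31G(d) to start with. Here the step has a barrier of 13.3 kcal/mol above the separated molecules, in electronic energy at B3LYP-D3(BJ)/6-31G(d)//B3LYP-D3(BJ)/def2-SVP in the gas phase. Its energy balance is a reaction energy that comes to -38.1 kcal/mol between the separate, relaxed molecules of the two sides, in electronic energy at B3LYP-D3(BJ)/6-31G(d)//B3LYP-D3(BJ)/def2-SVP in the gas phase. Set against B3LYP-D3(BJ)/def2-SVP, B3LYP-D3(BJ)/6-31G(d)//B3LYP-D3(BJ)/def2-SVP lowers the barrier, counted from the separated molecules, by 1.7 kcal/mol; both barriers are in electronic energy in the gas phase.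

The other basis set under the same name is B3LYP-D3(BJ)/def2-TZVP. Its answer is a barrier of 17.4 kcal/mol above the separated molecules, in electronic energy at B3LYP-D3(BJ)/def2-TZVP//B3LYP-D3(BJ)/def2-SVP in the gas phase. Beside it stands a reaction energy that comes to -29.6 kcal/mol between the separate, relaxed molecules of the two sides, in electronic energy at B3LYP-D3(BJ)/def2-TZVP//B3LYP-D3(BJ)/def2-SVP in the gas phase. Set against B3LYP-D3(BJ)/def2-SVP, B3LYP-D3(BJ)/def2-TZVP//B3LYP-D3(BJ)/def2-SVP raises the barrier, counted from the separated molecules, by 2.4 kcal/mol; both barriers are in electronic energy in the gas phase.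

And what of a level with another name, PBE0-D3(BJ)/def2-TZVP? The computed barrier is now a barrier of 16.3 kcal/mol above the separated molecules, in electronic energy at PBE0-D3(BJ)/def2-TZVP//B3LYP-D3(BJ)/def2-SVP in the gas phase. The balance of the step is a reaction energy that comes to -39.5 kcal/mol between the separate, relaxed molecules of the two sides, in electronic energy at PBE0-D3(BJ)/def2-TZVP//B3LYP-D3(BJ)/def2-SVP in the gas phase. Set against B3LYP-D3(BJ)/def2-SVP, PBE0-D3(BJ)/def2-TZVP//B3LYP-D3(BJ)/def2-SVP raises the barrier, counted from the separated molecules, by 1.3 kcal/mol; both barriers are in electronic energy in the gas phase.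

Two levels remain to be asked, ωB97X-D/def2-SVP and ωB97X-D/def2-TZVP. The one with the basis set of the geometry brings a barrier of 17.9 kcal/mol above the separated molecules, in electronic energy at ωB97X-D/def2-SVP//B3LYP-D3(BJ)/def2-SVP in the gas phase. With it comes a reaction energy that comes to -41.5 kcal/mol between the separate, relaxed molecules of the two sides, in electronic energy at ωB97X-D/def2-SVP//B3LYP-D3(BJ)/def2-SVP in the gas phase. Set against B3LYP-D3(BJ)/def2-SVP, ωB97X-D/def2-SVP//B3LYP-D3(BJ)/def2-SVP raises the barrier, counted from the separated molecules, by 2.9 kcal/mol; both barriers are in electronic energy in the gas phase. The last one brings a barrier of 20.5 kcal/mol above the separated molecules, in electronic energy at ωB97X-D/def2-TZVP//B3LYP-D3(BJ)/def2-SVP in the gas phase. Its partner is a reaction energy that comes to -37.7 kcal/mol between the separate, relaxed molecules of the two sides, in electronic energy at ωB97X-D/def2-TZVP//B3LYP-D3(BJ)/def2-SVP in the gas phase. Set against B3LYP-D3(BJ)/def2-SVP, ωB97X-D/def2-TZVP//B3LYP-D3(BJ)/def2-SVP raises the barrier, counted from the separated molecules, by 5.5 kcal/mol; both barriers are in electronic energy in the gas phase.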